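I start with the ring as drawn: `Cc1oc[cH:4][n:2]1`. It has five members. One oxygen, one nitrogen, three carbons. A methyl group sits on the carbon between the oxygen and N2. C4 is the ring carbon bonded directly to N2, and it carries H4. On its other side C4 is joined to the carbon that is bonded to the oxygen.

Now the product: `Cc1[o+]c[c-:4][nH:2]1`. The ring is still there. H4 has moved to its neighbour. C4-H4 breaks. N2-H4 forms. C4 is drawn with a formal negative charge and the oxygen with a formal positive charge. The three reacting atoms, C4, N2 and H4, form a ring of three atoms at the transition state. That is all I can read off the drawing.

What would one expect without any number? The forecaster reasoned that the hydrogen would have to bridge the two adjacent atoms on its way across. It thought that such a bridged arrangement should be costly. The forecaster judged that the charge-separated product would lie high, and it reasoned that neither the methyl group nor the ring oxygen would help. From that it expected a transition state close to the product, a late one. The forecaster pictured the bond to carbon giving way ahead of the new bond to nitrogen, which it expected to complete afterward. It expected no intermediate and no separate event such as ring opening, so the path should run in a single stage. The barrier was expected to be the sum of the product's height and the cost of the bridge.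

I commit to the conventions and then walk the path. For the energies, barriers are counted from the minimum at the reactant end of the path; unless something else is named they are given in electronic energy, in the gas phase, at B3LYP-D3(BJ)/def2-SVP. For the bonds, bond orders are Wiberg bond orders in the IAO basis.

Where is the top, and where does H4 stand between its two partners there? The calculation puts it like this: 56% into the stretch of the path in which the bonds change, the electronic energy at B3LYP-D3(BJ)/def2-SVP in the gas phase stands at 90.1 kcal/mol above the minimum at the reactant end of the path; N2-H4 is 1.16 Å long (bond order 0.49), C4-H4 is 1.39 Å long (0.36). On the position of that top, the blind forecast that the transition state would be late does not hold: judged by how far the bond changes have come, the transition state is central.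

How high is it? The calculation gives a barrier of 90.1 kcal/mol in electronic energy above the minimum at the reactant end of the path at B3LYP-D3(BJ)/def2-SVP in the gas phase. A second level on the same geometry gives a barrier of 90.0 kcal/mol in electronic energy above the minimum at the reactant end of the path at ωB97M-V/def2-TZVP//B3LYP-D3(BJ)/def2-SVP in the gas phase. On the height, the blind forecast of 64.0 kcal/mol for the barrier in electronic energy above the minimum at the reactant end of the path at B3LYP-D3(BJ)/def2-SVP in the gas phase came out 26.1 kcal/mol too low.

Next question: which of the two bonds moves when? On the sequence, the blind forecast that C4-H4 would change before N2-H4 along the path stays open: the calculation does not settle it.

Now I go on past the top toward the product end. What I want to look at there is the hydrogen again, its distance to N2 and what remains between it and C4. According to the calculation, 89% into the stretch of the path in which the bonds change, the electronic energy at B3LYP-D3(BJ)/def2-SVP in the gas phase stands at 77.1 kcal/mol above the minimum at the reactant end of the path; N2-H4 is 1.04 Å long (bond order 0.78), C4-H4 is 1.67 Å long (0.07).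

One thing remains, the overall shape of the path from one end to the other. On that, the blind forecast that the path would run in one stage holds: the path has a single stage.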